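`O=[N+]([O-])c1cccc([N:3]=[N+:1]=[N-:7])c1.CS(=O)(=O)[C:8]#[N:6]`

How far does the barrier of this azide cycloaddition move when the group on N3 is changed from methyl to 3-nitrophenyl?

The 3-nitrophenyl member is drawn as `O=[N+]([O-])c1cccc([N:3]=[N+:1]=[N-:7])c1.CS(=O)(=O)[C:8]#[N:6]>>CS(=O)(=O)[c:8]1[n:3](-c2cccc([N+](=O)[O-])c2)[n:1][n:7][n:6]1`, and the methyl member as `C[N:3]=[N+:1]=[N-:7].CS(=O)(=O)[C:8]#[N:6]>>CS(=O)(=O)[c:8]1[n:3](C)[n:1][n:7][n:6]1`. Both azides meet the same partner, `CS(=O)(=O)[C:8]#[N:6]`, in which C8 carries the methylsulfonyl group and is triple-bonded to N6. The azide chain runs N3, N1, N7. N3 bears the varied group, and N7 is the free end.

Where does the change sit relative to the reacting atoms? N3-C8 forms at one end of the chain, and N7-N6 forms at the other. Two bonds form, and each product is a ring of five atoms. In that ring N3 and C8 are neighbours, one with the varied group and the other with the methylsulfonyl group. The change therefore stands directly on an atom that gains a bond. The nitro group of the 3-nitrophenyl member stands out on the aryl ring, meta to the carbon joined to N3.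

That leaves several questions. How high is each member's barrier? How far have the new bonds come at each transition state? How evenly do they change? Where does each step end?

The barrier comes first. Unless something else is named, an energy here is an electronic energy at ωB97M-V/def2-TZVP on geometries from B3LYP-D3(BJ)/def2-SVP in the gas phase, and a barrier is counted from the separated molecules. In the calculation, from the methyl member to the 3-nitrophenyl member the barrier in electronic energy above the separated molecules at ωB97M-V/def2-TZVP//B3LYP-D3(BJ)/def2-SVP in the gas phase goes up by 3.6 kcal/mol, from 14.1 kcal/mol to 17.7 kcal/mol.

Next come the transition states, one bond at a time. By bond order is meant the Wiberg bond order in the IAO basis, at B3LYP-D3(BJ)/def2-SVP. The varied group sits on N3, and the bond to ask about is N3-C8. How far has it come in each member, and how far has N7-N6, at the free end of the azide? The two members are about the same in the mean share of their change in bond order that the two forming bonds have made, the share of its change in bond order that N3-C8 has made and the share of its change in bond order that N7-N6 has made, all at the transition state. Where on the path does each saddle point lie? The transition state is early in both members.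

What about the balance inside each member? How evenly do the two forming bonds change at the saddle point? The synchronicity at the transition state of the 3-nitrophenyl member, 0.80, is larger than that at the transition state of the methyl member, 0.70.

From the saddle point the path runs on to the closed ring. Where does each step end, relative to its separated molecules? Over the whole step, the calculation has it that the reaction energy in electronic energy between the separate, relaxed molecules of the two sides at ωB97M-V/def2-TZVP//B3LYP-D3(BJ)/def2-SVP in the gas phase for the methyl member, -43.4 kcal/mol, is lower than that for the 3-nitrophenyl member, -36.2 kcal/mol.

How do the two barriers stand at the level that supplied the geometries? Computed there, the barrier in electronic energy above the separated molecules at B3LYP-D3(BJ)/def2-SVP in the gas phase for the methyl member, 6.2 kcal/mol, is lower than that for the 3-nitrophenyl member, 9.6 kcal/mol.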